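At the reactant end of the path, before any bond has started to change, the molecule is a closed ring of four carbon atoms with a carbonyl group in it. The step as drawn is `CC(C)[C:6]1=[CH:9][C:1](=O)[C@@H:4]1Cl>>CC(C)/[C:6]([CH:9]=[C:1]=O)=[CH:4]\Cl`.

As drawn, from left to right, this step is an electrocyclic ring opening of a cyclobutenone to a vinylketene.

What does the ring hold in the reactant, `CC(C)[C:6]1=[CH:9][C:1](=O)[C@@H:4]1Cl`? Its four carbon atoms are C1, C4, C6 and C9. C1 is the carbonyl carbon and carries the oxygen by a double bond. C9 bears one hydrogen and is joined to C6 by the double bond of the ring. C6 carries the isopropyl group. C4 bears one hydrogen and the chlorine, is a stereocentre, and completes the ring through its single bonds to C1 and C6.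

Which bond of the ring is lost? C1-C4 breaks. This is the single bond between the carbonyl carbon and the carbon that bears the chlorine. The drawn structures show no bond between two atoms that were unbonded in the reactant, and the four carbon atoms stay joined in a row, C1 to C9 to C6 to C4.

What becomes of the other three ring bonds? C1-C9 rises to a double bond. C6-C4 rises to a double bond. C9-C6 drops to a single bond. Each of the four bonds of the ring thus has a part in the step: one breaks and three change their order.

What stands at the other end, `CC(C)/[C:6]([CH:9]=[C:1]=O)=[CH:4]\Cl`? It is an open chain. C1 now has double bonds on both sides, one to the oxygen and one to C9, and these make up the ketene unit. C9 keeps its hydrogen. C6 keeps the isopropyl group and links the ketene unit to the new alkene. C4 keeps its hydrogen and its chlorine, and it is no longer a stereocentre. The product is drawn with a fixed configuration at the alkene: the chlorine and the isopropyl group stand on the same side of it.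

Which groups sit at the reacting atoms? The two ends of the breaking bond bear the oxygen, on C1, and the chlorine and a hydrogen, on C4. The isopropyl group sits on C6, next to C4. C9, next to C1, bears a hydrogen alone.

A bond's progress is the share made of its change in Wiberg bond order from end to end of the path; the energies, electronic, in the gas phase, at B3LYP-D3(BJ)/def2-SVP, count from the minimum at the reactant end of the path. 22.3 kcal/mol up to the saddle point, -0.2 kcal/mol from end to end of the path. The saddle point has C1-C4 at 2.10 Å (bond order 0.41).

There the breaking bond has come 57% of its way; in its class, 632 steps computed alike, the median is 59% and eight of ten lie between 56% and 63%: this step lies at the lower edge of that span, within a point of its end. These steps split at their median reaction energy, -1.5 kcal/mol: the half with the lower reaction energies has its saddle points at a median of 58%, the other half at 60%: in this class the bonds have come less far at the saddle points of the steps with the lower reaction energies; this step is of the half with the higher reaction energies. Three classes, computed alike and ordered by their median reaction energies, each with that median and, behind it, the median of how far the bonds have come at its saddle points: 274 steps of the kind a retro-Diels-Alder loss of dinitrogen from a 3,6-dihydropyridazine to a diene: -31.5 kcal/mol, 38%; 174 steps of the kind a 6 pi electrocyclic ring closure: -22.7 kcal/mol, 40%; this step's own class, 632 steps: -1.5 kcal/mol, 59%. Within 4 points of the median of this step's class: there lie eight of ten or more of its steps, and so much a next step of the class has to allow for; less far the lower that next step's reaction energy.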